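`C[C@@:7]1(c2ccoc2)[CH2:1][C:8](=O)[O:2]1`

A methyl group and a furan ring sit on C7, and the methylene carbon C1 stands next to the carbonyl carbon C8, in the reaction as drawn: `C[C@@:7]1(c2ccoc2)[CH2:1][C:8](=O)[O:2]1>>C[C:7](c1ccoc1)=[O:2].O=[C:8]=[CH2:1]`. The step drawn here, read from left to right, is a [2+2] cycloreversion of a beta-lactone to a ketene and a carbonyl compound.

What is the reactant? In `C[C@@:7]1(c2ccoc2)[CH2:1][C:8](=O)[O:2]1`, the atoms C7, C1, C8 and O2 make up a four-membered ring. C8 carries a carbonyl oxygen outside the ring, and O2 is the ring oxygen, bonded to both C7 and C8. The furan ring is attached to C7 through a carbon one atom removed from the furan oxygen. C7 has a defined configuration as drawn.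

What are the products? In `C[C:7](=[O:2])c1ccoc1`, C7 and O2 form the carbonyl group of a ketone, with the methyl group and the furan ring as its two substituents. In `[CH2:1]=[C:8]=O`, C8 is the central carbon, doubly bonded to its oxygen and to the terminal methylene carbon C1.

Which bonds change? C1-C7 breaks and O2-C8 breaks. C7-O2 rises to a double bond, and C1-C8 rises to a double bond.

Nothing was optimised in a solvent model: the gas-phase geometries are kept, and the energy in such a model is computed on them as they are; barriers are told in electronic energy, at B3LYP-D3(BJ)/def2-SVP; the zero of every barrier is the reactant at its lowest located minimum.

This step's barrier is 45.2 kcal/mol in a conductor-like polarizable continuum model of acetonitrile and 45.7 kcal/mol in the SMD (solvation model based on density) continuum model of acetonitrile, a shift of +0.5 kcal/mol with the change of model.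

Among the steps counted for the class, 167 in all, the shift of the barrier has +0.5 kcal/mol as its median and +0.3 kcal/mol to +0.8 kcal/mol as the span of eight in ten; this step is one of the counted; it lies within that span.

Should a further step of the class come up, add 0.5 kcal/mol to its barrier in the conductor-like model of acetonitrile to estimate the one in the SMD model of acetonitrile, the margin being 0.3 kcal/mol (so far does the span reach from its median); the margin takes up the spread of the shift: how near a continuum model comes to a real solvent is another matter; the margin of this class is larger than half of its median shift (0.3 kcal/mol against 0.5 kcal/mol): in eight of ten counted steps the barrier shifts the same way, by +0.3 kcal/mol at one end and +0.8 kcal/mol at the other.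

Put to this step, the rule gives 45.2 kcal/mol plus 0.5 kcal/mol, or 45.7 kcal/mol: to the tenth the barrier computed in the SMD model of acetonitrile; with nothing added the gap would be 0.5 kcal/mol.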